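`C[C:4](C)=[N+:9]=[N-:1].CC[CH:5]=[C:2](C)C`

The ring of reacting atoms at the saddle point holds five atoms, C4, N9, N1, C2 and C5, and the step they belong to is `C[C:4](C)=[N+:9]=[N-:1].CC[CH:5]=[C:2](C)C>>CC[CH:5]1[C:4](C)(C)[N:9]=[N:1][C:2]1(C)C`. On the left, C4 carries two methyl groups and is joined to N9, and N1 is the terminal nitrogen. In the alkene, C2 carries two methyl groups, while C5 carries the ethyl group and a hydrogen. The step drawn here, read from left to right, is a 1,3-dipolar cycloaddition of a diazo compound to an alkene. Reading across the arrow, C4-C5 forms and N1-C2 forms, C4-N9 drops to a single bond, and C5-C2 drops to a single bond. The drawn product is a five-membered ring with the ethyl group on C5.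

Keep this straight for later: the saddle point and the minima on both sides were optimised at B3LYP-D3(BJ)/def2-SVP in gas phase, and each further level is a single point on those geometries. How high is the barrier at the geometry's own level? What do the other levels give for this same saddle point? And what do they give for the reaction energy?

A convention for these notes: unless something else is named, an energy here is an electronic energy at B3LYP-D3(BJ)/def2-SVP in the gas phase and a barrier is counted from the separated molecules. The calculation gives a barrier that comes to 11.8 kcal/mol above the separated molecules, in electronic energy at B3LYP-D3(BJ)/def2-SVP in the gas phase. Now the single points, one by one. First the level that pairs the same functional with another basis set. That single point yields a barrier that comes to 10.9 kcal/mol above the separated molecules, in electronic energy at B3LYP-D3(BJ)/6-31G(d)//B3LYP-D3(BJ)/def2-SVP in the gas phase. Then another functional and another basis set. On the same saddle point, this one shows a barrier that comes to 13.9 kcal/mol above the separated molecules, in electronic energy at PBE0-D3(BJ)/def2-TZVP//B3LYP-D3(BJ)/def2-SVP in the gas phase. The next single point, with the same basis set as the one before, carries a barrier that comes to 14.9 kcal/mol above the separated molecules, in electronic energy at ωB97M-V/def2-TZVP//B3LYP-D3(BJ)/def2-SVP in the gas phase. The last level, with its own functional and its own basis set, has a barrier that comes to 14.7 kcal/mol above the separated molecules, in electronic energy at ωB97X-D/6-311+G(d,p)//B3LYP-D3(BJ)/def2-SVP in the gas phase.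

Now the reaction energies, in the same order. The drawn step comes with a -34.8 kcal/mol reaction energy between the separate, relaxed molecules of the two sides, in electronic energy at B3LYP-D3(BJ)/def2-SVP in the gas phase. The basis-set swap carries a -37.4 kcal/mol reaction energy between the separate, relaxed molecules of the two sides, in electronic energy at B3LYP-D3(BJ)/6-31G(d)//B3LYP-D3(BJ)/def2-SVP in the gas phase. The next level has a -39.8 kcal/mol reaction energy between the separate, relaxed molecules of the two sides, in electronic energy at PBE0-D3(BJ)/def2-TZVP//B3LYP-D3(BJ)/def2-SVP in the gas phase. The one after that shows a -43.1 kcal/mol reaction energy between the separate, relaxed molecules of the two sides, in electronic energy at ωB97M-V/def2-TZVP//B3LYP-D3(BJ)/def2-SVP in the gas phase. The last one has a -43.3 kcal/mol reaction energy between the separate, relaxed molecules of the two sides, in electronic energy at ωB97X-D/6-311+G(d,p)//B3LYP-D3(BJ)/def2-SVP in the gas phase.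

How far does each barrier stand from the value at the geometry's own level? Starting with the basis-set swap, going from B3LYP-D3(BJ)/def2-SVP to B3LYP-D3(BJ)/6-31G(d)//B3LYP-D3(BJ)/def2-SVP, in electronic energy in the gas phase, moves the barrier, counted from the separated molecules, by 0.9 kcal/mol: the two values count as about the same. For the next single point, going from B3LYP-D3(BJ)/def2-SVP to PBE0-D3(BJ)/def2-TZVP//B3LYP-D3(BJ)/def2-SVP, in electronic energy in the gas phase, raises the barrier, counted from the separated molecules, by 2.1 kcal/mol. Then, going from B3LYP-D3(BJ)/def2-SVP to ωB97M-V/def2-TZVP//B3LYP-D3(BJ)/def2-SVP, in electronic energy in the gas phase, raises the barrier, counted from the separated molecules, by 3.1 kcal/mol. And for the last level, going from B3LYP-D3(BJ)/def2-SVP to ωB97X-D/6-311+G(d,p)//B3LYP-D3(BJ)/def2-SVP, in electronic energy in the gas phase, raises the barrier, counted from the separated molecules, by 2.9 kcal/mol.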